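What has to be made and broken in `C[C@]1(C=O)C[C@H:5]2[N:8]=[N:4][C@@H:3]1[CH:2]=[N:1]2>>C[C@]1(C=O)C[CH:5]=[N:1][CH:2]=[CH:3]1.[N:4]#[N:8]`?

Two bonds have to break, C3-N4 and N8-C5. As drawn, from left to right, this step is a retro-Diels-Alder loss of dinitrogen from the bicyclic adduct of an azine and an alkene. The reactant is a bicycle with C3 and C5 as its bridgeheads, each carrying one hydrogen. Three bridges of two atoms run between them. One bridge is N4 and N8, joined by a double bond, with N4 on C3 and N8 on C5. Another is C2 and N1, also joined by a double bond, with C2 on C3 and N1 on C5. The remaining bridge has a carbon bearing a methyl group and a formyl group on C3, and a methylene carbon on C5.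

The product side holds two separate molecules. One is dinitrogen, made of N4 and N8, and N4-N8 rises to a triple bond. The other is `C[C@@]1(C=O)[CH:3]=[CH:2][N:1]=[CH:5]C1`, a six-membered ring of five carbons and N1. No new bond joins atoms that stood apart in the reactant. Within that ring, C3-C2 rises to a double bond and C5-N1 rises to a double bond. N1-C2, between them, drops to a single bond.

Electronic energies in the gas phase are used throughout; by reaction energy is meant the difference between the separate, relaxed molecules of the two sides; both levels are run on one set of geometries, from B3LYP-D3(BJ)/def2-SVP. This step's reaction energy reads -31.7 kcal/mol at B3LYP-D3(BJ)/def2-SVP and -37.8 kcal/mol at B3LYP-D3(BJ)/def2-TZVP; the shift is -6.1 kcal/mol. In this class, with 538 steps counted, shifts run from -6.4 kcal/mol to -5.3 kcal/mol in eight cases of ten, with a median of -5.9 kcal/mol; among those counted, this step lies inside that span. As to a further step of the class, its reaction energy at B3LYP-D3(BJ)/def2-SVP less 5.9 kcal/mol stands for the one at B3LYP-D3(BJ)/def2-TZVP; 0.6 kcal/mol is the margin, that span's farthest reach from its median; that margin is on the change of level alone. Worked on this step, -31.7 kcal/mol less 5.9 kcal/mol makes -37.6 kcal/mol, where B3LYP-D3(BJ)/def2-TZVP gives -37.8 kcal/mol, 0.2 kcal/mol away, inside the margin.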